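Exam question: which bonds change in the step `Cl[C:6]#[N+:8][O-:5].COC(=O)c1cccc(/[CH:7]=[N:2]/C)c1>>COC(=O)c1cccc([C@H:7]2[O:5][N:8]=[C:6](Cl)[N:2]2C)c1`, how far has each come at the transition state, and how high is the barrier?

To start from the frontier orbitals, partner A is `[O-:5][N+:8]#[C:6]Cl`, which bears O5, C6 and N8, and partner B is `C/[N:2]=[CH:7]/c1cccc(C(=O)OC)c1`, which bears N2 and C7. Partner A has the HOMO of partner A at -7.2 eV at B3LYP-D3(BJ)/def2-SVP and the LUMO of partner A at -0.7 eV at B3LYP-D3(BJ)/def2-SVP. Partner B has the HOMO of partner B at -6.8 eV at B3LYP-D3(BJ)/def2-SVP and the LUMO of partner B at -1.6 eV at B3LYP-D3(BJ)/def2-SVP. Pairing each filled orbital with the empty orbital of the other partner gives two gaps, and the gap from the HOMO of partner B to the LUMO of partner A at B3LYP-D3(BJ)/def2-SVP, 6.2 eV, is larger than the gap from the HOMO of partner A to the LUMO of partner B at B3LYP-D3(BJ)/def2-SVP, 5.6 eV. In which direction does charge then move once the partners meet?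

The structures come next. In partner A, C6 carries the chlorine and is triple-bonded to N8, which carries O5; N8 bears the formal positive charge and O5 the formal negative charge. In partner B, C7 carries one hydrogen and the benzene ring with its methyl ester group, and it is double-bonded to N2, which carries a methyl group. As drawn, from left to right, this step is a 1,3-dipolar cycloaddition of a nitrile oxide to an imine. Two bonds form, C6-N2 and O5-C7, and the atoms O5, N8, C6, N2 and C7 close into a five-membered ring. As drawn, C6-N8 drops to a double bond and N2-C7 drops to a single bond, while C6 keeps its chlorine.

How far has each new bond come at the transition state, and where between reactant and product does that point lie? The optimised transition state has lengths of 2.07 Å for C6-N2 and 2.59 Å for O5-C7 at the transition state, and the reacting atoms form a ring of five atoms there. The finished ring has C6-N2 at 1.38 Å at the product end of the path and O5-C7 at 1.43 Å. For the electronic picture, bond orders are Wiberg bond orders in the IAO basis and charges are IAO charges, at B3LYP-D3(BJ)/def2-SVP. In these terms, the bond order of O5-C7 at the transition state, 0.12, is smaller than that of C6-N2, 0.29. The two bonds that lose order stand at C6-N8 with a bond order of 2.06 at the transition state and N2-C7 with a bond order of 1.69. On the progress of the new bonds, the two forming bonds have made 19% of their change in bond order on average. Accordingly, this is an early transition state. The direction of charge is settled at the same point: partner B has given up 0.10 e of charge at the transition state, and partner A has taken up 0.10 e of charge at the transition state.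

Now the energies. Energies are given in electronic energy at PBE0-D3(BJ)/def2-TZVP//B3LYP-D3(BJ)/def2-SVP in the gas phase and a barrier is counted from the complex of the two partners, unless something else is named. How high is the barrier? The calculation gives a barrier of 10.1 kcal/mol above the complex of the two partners, in electronic energy at PBE0-D3(BJ)/def2-TZVP//B3LYP-D3(BJ)/def2-SVP in the gas phase.

What does it cost to bend each partner into shape? On this question, the electronic distortion energy of partner A at B3LYP-D3(BJ)/def2-SVP in the gas phase, 12.9 kcal/mol, is larger than that of partner B, 2.1 kcal/mol. Against the separated molecules, the 12.9 kcal/mol of electronic energy to distort partner A, the 2.1 kcal/mol of electronic energy to distort partner B and the electronic interaction energy of -13.0 kcal/mol between them add up to the barrier of 2.0 kcal/mol in electronic energy above the separated molecules at B3LYP-D3(BJ)/def2-SVP in the gas phase.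

Where does the step end? The path finishes at the ring `COC(=O)c1cccc([C@H]2ON=C(Cl)N2C)c1`, with a -44.7 kcal/mol reaction energy between the minima at the two ends of the path, in electronic energy at PBE0-D3(BJ)/def2-TZVP//B3LYP-D3(BJ)/def2-SVP in the gas phase.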